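How much energy does it take to bond the substrate to the chloroacetamide in the step `[n+]1([O-])c(c(/C=C/c2ccc(cc2)N(C)C)[n+]([O-])c[n:7]1)C.[Cl:5][CH2:2]C(NC)=O>>C([CH2:2][n+:7]1[n+]([O-])c(C)c([n+](c1)[O-])/C=C/c1ccc(N(C)C)cc1)(=O)NC.[Cl-:5]`? The drawing shows an SN2 attack on an alkyl halide by the ring nitrogen of a pyridine-type heteroarene. The substrate is built on a six-membered ring of three carbons and three nitrogens. Two of the nitrogens carry one oxygen each, drawn with a formal positive charge on nitrogen and a formal negative charge on oxygen. N7 carries no oxygen; its ring neighbours are a carbon bearing one hydrogen and one of the two oxidised nitrogens. Of the other two ring carbons, one bears a methyl group and the other an alkene link to a benzene ring with a dimethylamino group at its para position. In the chloroacetamide, C2 is a methylene carbon between the amide carbonyl carbon and Cl5. Two bonds change: N7-C2 forms and C2-Cl5 breaks. In the product, N7 bears a formal positive charge and chlorine is lost as chloride.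

The computed structures on the two sides have C2-Cl5 measuring 1.79 Å at the reactant end and N7-C2 measuring 1.47 Å at the product end of the path. How long are N7-C2 and C2-Cl5 at the saddle? The saddle point shows lengths of 1.85 Å for N7-C2 and 2.47 Å for C2-Cl5 in the transition structure. What angle do N7, C2 and Cl5 make there? The optimised structure has N7-C2-Cl5 at 170° at the saddle point. For the next question, the charges and the Wiberg bond orders stem from GFN2-xTB. How far has each bond changed at the saddle point? The computation gives a bond order of 0.47 for N7-C2 in the transition state and a bond order of 0.38 for C2-Cl5. Which partner gives up charge? In the calculation, the substrate has given up charge at the transition state, and the chloroacetamide has taken up charge at the saddle point.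

The energy remains. OrbMol v2 (a neural network potential) gave energies and geometries. For this question, the zero is the complex of the two partners, in gas-phase free energy (Grimme's treatment of low modes, at 298 K and 1 atm), unless noted. Joining the two partners through N7 and C2 comes with a 43.7 kcal/mol barrier. The path was traced from one starting conformer. The potential imitates ωB97M-V/def2-TZVPD.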